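How far along its path does the saddle point of this step lie, and where does that place the step among the others of its class?

The groups on and next to the reacting atoms can be read straight from the reaction as drawn, `COC(=O)O[C:8]1=[C:7](C(=O)OC)[C@H:5]2CC[C@@H:9]1[C:2]2=[O:4]>>COC(=O)O[C:8]1=[CH:9]CC[CH:5]=[C:7]1C(=O)OC.[C-:2]#[O+:4]`. C2 is the carbonyl carbon of the ketone: it is double-bonded to O4, bonded to C5 and C9, and bears no other group. C5 and C9 each bear one hydrogen and one methylene group of a two-carbon bridge. C5 is also bonded to C7, and C9 to C8. C7 and C8 are joined by a drawn double bond. C7 bears a methyl ester group through the ester's carbonyl carbon, and this group stands next to C5. C8 bears a methyl carbonate group through an oxygen atom, and this group stands next to C9.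

The reactant is bicyclic: a six-membered carbon ring spanned by a one-atom carbonyl bridge. The organic product is a single six-membered carbon ring.

The step drawn here, read from left to right, is a cheletropic loss of carbon monoxide from a cyclic ketone to a diene.

One molecule gives two. C5-C2 breaks and C9-C2 breaks, and these are the two bonds that tie the carbonyl carbon to the ring. C2-O4 rises to a triple bond, and the pair leaves as carbon monoxide, drawn with a formal negative charge on C2 and a formal positive charge on O4. In the ring that stays behind, C5-C7 rises to a double bond, C8-C9 rises to a double bond, and C7-C8 drops to a single bond. C7 keeps its ester group and C8 keeps its carbonate group, and no bond inside either group is among those that change. C5 and C9 are stereocentres in the reactant as drawn. In the product each is a doubly bonded carbon with one hydrogen. The two methylene groups stay in place and link C5 and C9 as a two-carbon chain.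

Counted from the minimum at the reactant end of the path, the energies are electronic, at B3LYP-D3(BJ)/def2-SVP in the gas phase; how far a bond has come is measured by the share made of its change in Wiberg bond order from end to end of the path. 32.8 kcal/mol is the barrier, +7.0 kcal/mol the reaction energy. The saddle point has C5-C2 at 1.97 Å (bond order 0.47) and C9-C2 at 2.32 Å (bond order 0.28). There the two breaking bonds have come 59% of their way on the mean; in its class, 333 steps computed alike, the median is 58% and eight of ten lie between 56% and 60%: this step lies at the upper edge of that span, within a point of its end. Up to a reaction energy of +28.4 kcal/mol, their median, these steps make up the less uphill half, with saddle points at a median of 57%; the other half at 58%: within a point of each other: in this class the two halves do not part; this step is of the less uphill half. Taken class by class, 87 classes computed alike: the classes' saddle points lie at a median of 27% in the third with the most downhill median reaction energies (-107.9 kcal/mol to -31.5 kcal/mol), 39% in the middle third, 51% in the third at the uphill end (-9.5 kcal/mol to +39.7 kcal/mol); this step's class, at +28.4 kcal/mol, belongs to the last third; for related steps textbooks know this direction, the more downhill the earlier the saddle point, as the Hammond postulate. On a next step of this step's class allow for 2 points to either side of the class's median: eight of ten or more of its steps lie within that.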